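Here is the step: `[Au+:2]<-1(<-[P:7](c2c(cccc2)-c2ccccc2)(C(C)(C)C)C(C)(C)C)<-[C:1](c2cc(cc(C3SC(C)(N(C(=O)C4CCCC4)[N:3]=3)C)c2[NH2:6])Cl)#[C:4]1C>>[Au:2](<-[P:7](C(C)(C)C)(c1c(-c2ccccc2)cccc1)C(C)(C)C)[C:1]1c2c(c(cc(Cl)c2)C2SC(C)(N([N:3]=2)C(=O)C2CCCC2)C)[NH2+:6][C:4]=1C`. Start at the cyclopentane ring at the far end of the drawing. It carries a carbonyl group whose carbon is bonded to a nitrogen of a five-membered ring, and that ring also holds sulfur, a carbon with two methyl groups, N3, and the carbon bonded to a benzene ring. The benzene ring bears a chlorine, the amine N6 with its H6, and the alkyne C1-C4, where C1 is bonded to the benzene ring and C4 carries a methyl group. Both alkyne carbons are held side-on by Au2, the end of your walk. What else sits on the gold? In the starting complex Au2 holds a biphenylyl di-tert-butylphosphine. And what happens here? What happens here is the attack of an ortho heteroatom on an aryl alkyne bound to gold. As the drawing has it, C4-N6 forms while Au2-C4 breaks. Behind both energies and geometries stands OrbMol v2, a neural network potential. The system is a singly charged cation, computed without a counterion.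

The forecaster saw the drawing, the kind of step, the method and a note on the starting form, but no number. The forecaster took the phosphine for a strong donor that tempered the pull of the gold, while its size held the metal linear and urged a slip toward C1, baring C4 to N6. N6 looked a weak nucleophile, an aniline nitrogen further drained by the chlorine and the electron-poor ring beside it, and the closure looked awkward across a rigid framework, so the forecaster settled on a moderate barrier in spite of the cationic activation. The forecaster judged that the product, a vinyl gold with an ammonium at N6, gained a strong gold–carbon sigma bond but lost aniline conjugation and packed its charge on nitrogen. With N3 able to accept a hydrogen bond from the N6 proton and no base present to take that proton, the forecaster looked for only a mild downhill step. The saddle point was pictured as moderately early to central, with the forming bond still well short of finished and the bond from gold to C4 stretched through the slip.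

OrbMol v2 approximates ωB97M-V/def2-TZVPD; a small network trained at that level on like steps corrected the electronic energies. Zero-point energy is left out of the electronic energies. Values are gas-phase electronic energy, counted from the first minimum. The path crosses a saddle point 14.1 kcal/mol above the start. The barrier belongs to a single initial conformer. And the forecast? The forecast of 14.0 kcal/mol for the barrier came out 0.1 kcal/mol too low. The end lies 8.1 kcal/mol below the start, and the path asks 22.2 kcal/mol for the reverse step. For the end minus the start the guess came to -7.0 kcal/mol, 1.1 kcal/mol too high.

What do you find at the new bond? At the transition state C4-N6 is 2.25 Å, in the second minimum 1.51 Å. For C4-N6 in the transition state the forecast stood at 2.00 Å, 0.25 Å too short. And at the metal? In the first minimum Au2-C4 is 2.29 Å, at the transition state 2.72 Å, in the second minimum 3.06 Å. The guess of 2.70 Å for Au2-C4 in the transition state came out 0.02 Å too short. At the saddle point Au2-C1 reads 2.10 Å; it is 2.31 Å in the first minimum and 2.06 Å in the second minimum. In the first minimum C1-C4 is 1.22 Å, at the transition state 1.26 Å, in the second minimum 1.34 Å. The angle Au2-C1-C4 is 74° in the first minimum, 105° at the saddle point and 127° in the second minimum. The angle P7-Au2-C1 is 177° in the transition state and 178° in the second minimum. The distance H6···N3 is 1.9 Å in the first minimum, 2.1 Å at the saddle and 2.4 Å in the second minimum. Just this one step of the cycle was computed.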